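Start with what the drawings alone can tell us. Both reactants are six-membered lactones, `O=[C:4]1[O:5][CH2:6][CH:8]=[CH:1][C@H:7]1C1CC1` and `O=[C:4]1[O:5][CH2:6][CH:8]=[CH:1][C@H:7]1c1ccccn1`, and they differ in one group, which sits on C7: a cyclopropyl group in one, a 2-pyridyl group in the other. C7 is bonded to the carbonyl carbon C4, and C7-C4 breaks as carbon dioxide leaves. The other bond that breaks is C6-O5, at the ring oxygen. C7-C1 rises to a double bond, C8-C6 rises to a double bond, C4-O5 rises to a double bond, and C1-C8 drops to a single bond. What remains is a diene with the group on its end carbon, `C=C/C=C/C1CC1` or `C=C/C=C/c1ccccn1`. The change therefore stands on a reacting atom itself, and not merely next to one.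

Does a group in that position alter the barrier at all, and in which direction? Before any number, only an argument is available. The forecaster reasoned that the 2-pyridyl ring would conjugate with the double bond forming at C7. It reasoned that the ring would delocalize partial unpaired density at C7 and should thereby stabilise the transition state. The forecaster judged that a cyclopropyl group would give weaker stabilisation of this kind. The forecaster expected the 2-pyridyl lactone to have the lower barrier by a moderate margin.

Energies are given in electronic energy at ωB97M-V/def2-TZVP//B3LYP-D3(BJ)/def2-SVP in the gas phase, unless something else is named, and a barrier is counted from the reactant at its lowest located minimum. On the direction, the blind forecast that the 2-pyridyl member would have the lower barrier holds: the barrier in electronic energy above the reactant at its lowest located minimum at ωB97M-V/def2-TZVP//B3LYP-D3(BJ)/def2-SVP in the gas phase for the cyclopropyl member, 44.3 kcal/mol, is higher than that for the 2-pyridyl member, 42.8 kcal/mol. The blind forecast of 2.5 kcal/mol for the gap by which the 2-pyridyl member would lie below the other, both barriers taken in electronic energy above the reactant at its lowest located minimum at ωB97M-V/def2-TZVP//B3LYP-D3(BJ)/def2-SVP in the gas phase, came out 1.0 kcal/mol too large, which counts as a hit.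

What has the swap on C7 done to the barrier? The barrier in electronic energy above the reactant at its lowest located minimum at ωB97M-V/def2-TZVP//B3LYP-D3(BJ)/def2-SVP in the gas phase of the 2-pyridyl member lies 1.5 kcal/mol below that of the cyclopropyl member.

An energy gap alone leaves the atoms unaccounted for, and a sceptic wants to see the saddle point itself. The group stands on C7. The bond to inspect next is C7-C4. How long is it in each member? C7-C4 at the transition state of the cyclopropyl member, 1.83 Å, is shorter than that bond at the transition state of the 2-pyridyl member, 1.87 Å. And what about C6-O5, the other bond that breaks? C6-O5 at the transition state of the 2-pyridyl member, 2.07 Å, is shorter than that bond at the transition state of the cyclopropyl member, 2.11 Å.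

Lengths need a companion measure, and the bond orders supply one: the bond orders are of Wiberg's kind, in the IAO basis, at B3LYP-D3(BJ)/def2-SVP. Which bond has gone further in each member? At the transition state of the cyclopropyl member, C7-C4 is less advanced than C6-O5. Turning to the other member, C6-O5 is further along than C7-C4 at the transition state of the 2-pyridyl member. How much of the change has happened overall, and how evenly is it shared? The two members are about the same in the mean share of their change in bond order that the two breaking bonds have made and the synchronicity, all at the transition state. Where on the path does the saddle point sit? The transition state is central in both members.

Where does each step end? One lactone comes to a reaction energy of -1.9 kcal/mol in electronic energy between the separate, relaxed molecules of the two sides at ωB97M-V/def2-TZVP//B3LYP-D3(BJ)/def2-SVP in the gas phase for the cyclopropyl member. Its counterpart comes to a reaction energy of -2.9 kcal/mol in electronic energy between the separate, relaxed molecules of the two sides at ωB97M-V/def2-TZVP//B3LYP-D3(BJ)/def2-SVP in the gas phase for the 2-pyridyl member.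

One question remains: how far does the effect of the group hang on the method? The barrier in electronic energy above the reactant at its lowest located minimum at B3LYP-D3(BJ)/def2-SVP in the gas phase for the cyclopropyl member, 38.8 kcal/mol, is higher than that for the 2-pyridyl member, 36.6 kcal/mol.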